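Student: In `[CH:4](S(=O)(=O)Nc1ccc(C(=O)Nc2ccc3c(CCNC3)c2)cc1)=[CH2:7].C1CCC[CH:9]C1>>c1(NS([CH:4][CH2:7][CH:9]2CCCCC2)(=O)=O)ccc(C(Nc2ccc3CNCCc3c2)=O)cc1`, which bond changes, what does the transition state look like, and how large is the barrier?

Tutor: Start with the groups as drawn. C4 bears the sulfonyl group, whose sulfur also carries the sulfonamide nitrogen. C7 is the methylene end of the double bond to C4 and carries no other group. C9 is the radical carbon of the cyclohexyl radical. The bond C7-C9 forms, C7-C4 turns into a single bond, and the radical centre in the product is C4.

In kind, the step is an attack of a carbon radical on the methylene carbon of an alkene that bears a sulfonyl group.

From the structures one would expect the secondary alkyl radical to be nucleophilic, and the sulfonyl group should lower the acceptor orbital of the double bond. The forecaster reasoned that polar effects should help the addition. The step should release energy because a sigma bond replaces a pi bond, and that should mean an early transition state with a long forming bond. The forecaster judged the sulfonyl group a weaker radical stabiliser than a carbonyl or cyano group, so the forming bond should be slightly shortened. The forecaster reasoned that weak attraction between the partners would add to the intrinsic electronic barrier. It thought that the stiffening of soft modes would cost entropy and add further to the free energy barrier.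

Now the geometry. The computation finds C7-C9 of length 2.29 Å at the saddle point. As for this forming bond, the guess of 2.30 Å for C7-C9 proved 0.01 Å too long. The neighbouring bond appears with C7-C4 at 1.32 Å at the path's reactant end and a C7-C4 distance of 1.35 Å at the saddle. The other side shows C7-C4 measuring 1.48 Å at the path's end and a C7-C9 distance of 1.55 Å in the path's last minimum.

Now for the height. Here gas-phase free energy (low modes after Grimme, 298 K, 1 atm) is meant, measured from the partners' complex. Behind both energies and geometries stands the neural network potential OrbMol v2. For this step the computation returns a barrier that comes to 7.0 kcal/mol. The blind forecast of 7.5 kcal/mol for the barrier proved 0.5 kcal/mol too high. The step as a whole has a -18.9 kcal/mol reaction energy from start to end of the path. The start is one located arrangement of the partners, in one conformer, which need not be the lowest. The potential was fitted to ωB97M-V in def2-TZVPD.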